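A: Take the groups in `c1cc([C@@H:8]([C:6]#[CH:5])[O:3][CH:9]=[CH2:2])ccn1>>c1cc([CH:8]=[C:6]=[CH:5][CH2:2][CH:9]=[O:3])ccn1`: on the left side, C8 bears one hydrogen, a six-membered ring with one nitrogen, joined through the ring carbon opposite that nitrogen, the alkyne carbon C6 and the ether oxygen O3.

B: And beyond that oxygen?

A: A vinyl group: O3 is bonded to C9, and C2 is the methylene end of the double bond. On the other branch, C6 has a triple bond to C5, a terminal carbon with one hydrogen.

B: What links those two ends?

A: Walk along the chain: C2, C9, O3, C8, C6, C5. That is six atoms in a row, with a double bond at one end, a triple bond at the other, and O3 and C8 in the middle.

B: Which bonds must change to reach the right-hand side?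

A: Read the product from the aldehyde: O3 is doubly bonded to C9, C9 is joined to C2, C2 is a methylene joined to C5, and C5, C6 and C8 make up an allene. So C2-C5 forms and O3-C8 breaks.

B: And the other bonds in the chain?

A: C9-O3 rises to a double bond, C8-C6 rises to a double bond, C2-C9 drops to a single bond and C6-C5 drops to a double bond.

B: Does any hydrogen move?

A: None does. C2, C5, C8 and C9 keep the hydrogens they have as drawn. The six-membered ring with one nitrogen stays on C8, which is a stereocentre in the reactant as drawn and an allene carbon in the product.

B: What shape do the reacting atoms take at the saddle point?

A: At the transition state they form a ring of six atoms.

B: How high is the barrier for this step?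

A: Energies are electronic, at B3LYP-D3(BJ)/def2-SVP; the barrier is counted from the minimum at the reactant end of the path; each number in a solvent rests on single points at the gas-phase geometries and is set against the gas phase; 0.5 kcal/mol or less counts as about the same. The calculation gives the rearrangement a barrier of 23.0 kcal/mol in the gas phase. In acetonitrile the conductor-like model lowers the barrier by 0.1 kcal/mol and SMD lowers it by 0.3 kcal/mol: both count as about the same as in the gas phase. In toluene the conductor-like model lowers the barrier by 0.1 kcal/mol and SMD lowers it by 0.7 kcal/mol: the first counts as about the same as in the gas phase. In the conductor-like model the barrier comes out about the same in acetonitrile and in toluene: 0.0 kcal/mol apart.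

B: By charge is meant the IAO charge. The labelled atoms are the vinyl carbons C2 and C9, the ether oxygen O3, the carbon C8 that bears the nitrogen-containing ring, and the alkyne carbons C6 and C5; at them C2-C5 forms, O3-C8 breaks, C9-O3 rises to a double bond, C8-C6 rises to a double bond, C2-C9 drops to a single bond and C6-C5 drops to a double bond.

A: Signs aside, the labelled atoms bear about as much charge at the transition state as at the reactant end of the path. Take 100 steps computed alike whose labelled atoms bear about as much charge, signs aside, at the transition state: acetonitrile in the conductor-like model lowers the barrier in 51 of them, leaves it about the same in 33 and raises it in 16; this step is among the 33 with about the same barrier; in SMD acetonitrile leaves this step's barrier about the same.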